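The forecaster saw only this, and so do you: `C1CC[CH:2]=[N+:8]([O-:9])C1.C1COC([C:5]#[CH:1])O1>>C1CC[C@@H:2]2[N:8](C1)[O:9][C:5](C1OCCO1)=[CH:1]2`. What came to its mind at once? The forecaster thought that the two molecules should join in a single transition state, with both new bonds forming there.

The step drawn here, read from left to right, is a 1,3-dipolar cycloaddition of a nitrone to an alkyne.

Partner A is `[O-:9][N+:8]1=[CH:2]CCCC1`, which bears C2, N8 and O9, and partner B is `[CH:1]#[C:5]C1OCCO1`, which bears C1 and C5.

Now read the drawing with me. In partner A, C2 is a ring carbon double-bonded to N8 inside a six-membered ring. N8 carries the positive formal charge and O9 the negative one. In partner B, C1 is the terminal alkyne carbon, triple-bonded to C5, and C5 bears a five-membered acetal ring with two oxygens. What has to change? Two bonds form, C2-C1 and O9-C5. C2-N8 drops to a single bond, and C1-C5 is drawn double on the right. So a new five-membered ring closes through C2, C1, C5, O9 and N8, fused to the six-membered ring.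

How high should the barrier be? The forecaster judged the acetal ring on C5 to be a weak acceptor. It reasoned that this ring should neither strongly activate nor strongly deactivate the triple bond. The barrier should therefore stay close to that of an ordinary unactivated alkyne.

And the two new bonds at the saddle point? The forecaster argued that C2-C1 would carry the dominant orbital interaction. It expected that bond to be the shorter of the two, with O9-C5 somewhat longer. Both bonds should still be a long way from their final lengths, and the forecaster thought that they would be inside van der Waals contact. From this the forecaster concluded that the transition state would be central, roughly midway along the path.

Now leave the forecast behind and turn to the calculation. What does the path look like as a whole? The path runs in one stage.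

How long are the forming bonds at the saddle point? For the carbon-carbon bond, the optimised structure has a C2-C1 distance of 2.21 Å at the transition state. The forecast of 2.22 Å for C2-C1 turned out 0.01 Å too long, which counts as a hit. The carbon-oxygen bond stands at an O9-C5 distance of 2.12 Å. The forecast of 2.31 Å for O9-C5 turned out 0.19 Å too long. The guess that C2-C1 would be the shorter of the two at the saddle point does not hold: O9-C5 is the shorter.

Where do these two bonds end up? The computed product has a C2-C1 distance of 1.52 Å at the product end of the path, with an O9-C5 distance of 1.37 Å.

For the next question you need a second measure: the bond orders are of Wiberg's kind, in the IAO basis and the charges are IAO charges, at B3LYP-D3(BJ)/def2-SVP. The bond order of C2-C1 at the transition state, 0.32, and that of O9-C5, 0.29, are about the same. On the side of the older bonds, the same structure has a bond order of 1.39 for C2-N8 at the transition state, a bond order of 2.51 for C1-C5 and a bond order of 1.22 for O9-N8.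

How far along the way does that put the new bonds? C2-C1 has made 32% of its change in bond order, and O9-C5 has made 28% of its change in bond order. The two forming bonds have made 30% of their change in bond order on average, with a synchronicity of 0.93 at the transition state. The blind forecast that the transition state would be central does not hold: the saddle point is early.

Does charge pass between the partners? Partner A has given up 0.08 e of charge at the transition state, and partner B has taken up 0.08 e of charge at the transition state. Look at the oxygen of the dipole: the calculation shows O9 with a charge of -0.54 e at the reactant end of the path, beside O9 with a charge of -0.44 e at the transition state. At the terminal alkyne carbon, the same comparison sets C1 with a charge of -0.22 e at the reactant end of the path beside C1 with a charge of -0.28 e at the transition state.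

That leaves the energy. What should you take as the yardstick? Unless something else is named, an energy here is an enthalpy at M06-2X/def2-TZVP on geometries from B3LYP-D3(BJ)/def2-SVP in the gas phase and a barrier is counted from the complex of the two partners. The step as a whole comes with a -41.1 kcal/mol reaction energy at M06-2X/def2-TZVP//B3LYP-D3(BJ)/def2-SVP in the gas phase, in enthalpy, between the minima at the two ends of the path. The climb to the saddle point is a barrier of 15.7 kcal/mol at M06-2X/def2-TZVP//B3LYP-D3(BJ)/def2-SVP in the gas phase, in enthalpy, above the complex of the two partners. The blind forecast of 17.0 kcal/mol for the barrier in enthalpy above the complex of the two partners at M06-2X/def2-TZVP//B3LYP-D3(BJ)/def2-SVP in the gas phase turned out 1.3 kcal/mol too high, which counts as a hit.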